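Start with the drawing, `C[C:1]1([C-:6]=[NH2+:4])C(=O)C=[CH:3]1>>C[C:1]1=[C:6]([NH2:4])[CH:3]=CC1=O`: C1 carries a methyl group and C6, a ring carbonyl carbon stands next to C1, C3 carries one hydrogen, and N4 on C6 carries two hydrogens. A carbon-carbon bond forms, a carbon-carbon bond breaks, a carbon-carbon single bond becomes a double bond and a carbon-nitrogen double bond becomes a single bond: this pattern the step shares with the other members of its class, steps that start from one molecule, all from a public data set, all recomputed at one level. The class takes in which changing bonds share an atom and leaves out all else in a structure; in size the members go up to 9 non-hydrogen atoms.

The reactant, `C[C:1]1([C-:6]=[NH2+:4])[CH:3]=CC1=O`, is one molecule, neutral overall, built on a four-membered ring of C1, the carbonyl carbon, a ring carbon with one hydrogen, and C3. The ring's carbon-carbon double bond ends at C3, and a ring single bond joins C3 to C1. All four neighbours of C1 are carbons. C6 stands outside the ring, bonded to C1 and double-bonded to N4; it has a formal negative charge, and N4 has a formal positive charge. In the step, C1-C3 breaks and C6-C3 forms, so C6 becomes a ring member between C1 and C3. At the saddle point C1, C6 and C3 form a three-membered ring, with N4 outside it. C6-N4 drops to a single bond and C6-C1 rises to a double bond. The product, `C[C:1]1=[C:6]([NH2:4])[CH:3]=CC1=O`, has a five-membered ring containing the new C1-C6 double bond. There C1 bears the methyl group, C6 bears an uncharged amino group, and C3 bears its hydrogen and a single bond to C6.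

The two barriers told here count from the minimum at the reactant end of the path; in this class one molecule passes through the saddle point; all at B3LYP-D3(BJ)/def2-SVP, geometries and harmonic frequencies too, as an ideal gas at 298.15 K and 1 atm. Three terms lead from the electronic barrier to the free energy of activation: zero-point energy, thermal enthalpy, and minus the temperature times the entropy, each as a change. The electronic barrier of this step, 21.4 kcal/mol, becomes 20.1 kcal/mol in free energy: the correction amounts to -1.3 kcal/mol. 114 steps counted for the class: a median correction of -1.3 kcal/mol, four in five between -2.2 kcal/mol and -0.5 kcal/mol; this step's correction lies inside that range. For a further step of the class: its electronic barrier less 1.3 kcal/mol, margin 0.9 kcal/mol: enough in at least four of five counted steps. For this step the median correction gives 20.1 kcal/mol, the computed barrier 20.1 kcal/mol: a gap of 0.0 kcal/mol, inside the margin.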